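What barrier does the addition of ethylene, `[CH2:3]=[CH2:9]`, to `C/[N+:7]([O-:8])=[N:5]/c1ccccc1` have, and how does its value vary with the kind of energy and the level of theory?

N7 carries the methyl group and the formal positive charge, and its neighbour O8 carries the formal negative charge. N5 is double-bonded to N7 and carries the phenyl group. C3 and C9 of ethylene bear only hydrogens. N5-C3 and O8-C9 form, while C3-C9 and N5-N7 each drop to a single bond. The product holds a ring of five atoms.

The forecaster reasoned that the azoxy group would be a very reluctant dipole. It expected the oxygen's negative charge to be well stabilised by the cationic nitrogen and the nitrogen-nitrogen double bond to be conjugated with the phenyl ring. The forecaster argued that the frontier orbitals of the dipole would lie far from those of an unactivated alkene. It expected a barrier above those of common nitrone and azide additions to simple alkenes. The forecaster reasoned that two new sigma bonds to carbon would outweigh the lost carbon-carbon and nitrogen-nitrogen pi bonds. It expected the weak nitrogen-oxygen and nitrogen-nitrogen single bonds of the ring and the lost delocalisation into the phenyl ring to weaken that gain. The step should be downhill by a reduced margin.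

What follows is electronic energy at ωB97M-V/def2-TZVP on geometries from B3LYP-D3(BJ)/def2-SVP in the gas phase wherever nothing else is named, with each barrier counted from the separated molecules. The calculation gives the addition a barrier in electronic energy above the separated molecules at ωB97M-V/def2-TZVP//B3LYP-D3(BJ)/def2-SVP in the gas phase that comes to 24.4 kcal/mol. On the climb itself, the blind forecast of 28.0 kcal/mol for the barrier in electronic energy above the separated molecules at ωB97M-V/def2-TZVP//B3LYP-D3(BJ)/def2-SVP in the gas phase lies 3.6 kcal/mol over the calculated value. The energy balance of the whole step is a reaction energy of -20.4 kcal/mol in electronic energy between the separate, relaxed molecules of the two sides at ωB97M-V/def2-TZVP//B3LYP-D3(BJ)/def2-SVP in the gas phase. The blind forecast of -12.0 kcal/mol for the reaction energy in electronic energy between the separate, relaxed molecules of the two sides at ωB97M-V/def2-TZVP//B3LYP-D3(BJ)/def2-SVP in the gas phase lies 8.4 kcal/mol over the calculated value.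

Zero-point energy comes first among the corrections, and the step then shows a barrier in electronic energy with zero-point energy above the separated molecules at ωB97M-V/def2-TZVP//B3LYP-D3(BJ)/def2-SVP in the gas phase that comes to 26.2 kcal/mol. Enthalpy is next, with a barrier in enthalpy above the separated molecules at ωB97M-V/def2-TZVP//B3LYP-D3(BJ)/def2-SVP in the gas phase that comes to 25.0 kcal/mol. Free energy brings a barrier in free energy (harmonic, 1 atm) above the separated molecules at ωB97M-V/def2-TZVP//B3LYP-D3(BJ)/def2-SVP in the gas phase that comes to 37.9 kcal/mol. The treatment of low modes after Grimme gives each vibration an entropy between that of a harmonic oscillator and that of a free rotor, the closer to the rotor the softer the vibration, while zero-point energy and enthalpy stay harmonic. This treatment brings a barrier in free energy (low modes after Grimme, 1 atm) above the separated molecules at ωB97M-V/def2-TZVP//B3LYP-D3(BJ)/def2-SVP in the gas phase that comes to 37.9 kcal/mol. The standard state comes last, and the harmonic treatment there has a barrier in free energy (harmonic, 1 M) above the separated molecules at ωB97M-V/def2-TZVP//B3LYP-D3(BJ)/def2-SVP in the gas phase that comes to 36.0 kcal/mol. The low-mode treatment at that standard state has a barrier in free energy (low modes after Grimme, 1 M) above the separated molecules at ωB97M-V/def2-TZVP//B3LYP-D3(BJ)/def2-SVP in the gas phase that comes to 36.1 kcal/mol.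

The same geometries can be scored at other levels: the barrier in electronic energy above the separated molecules in the gas phase, always with the saddle point and the minima on both sides as optimised at B3LYP-D3(BJ)/def2-SVP, comes to 20.6 kcal/mol at B3LYP-D3(BJ)/def2-SVP, 24.8 kcal/mol at M06-2X/def2-TZVP, 23.4 kcal/mol at ωB97X-D/def2-SVP and 24.4 kcal/mol at ωB97M-V/def2-TZVP. Against the geometry's own level, in electronic energy in the gas phase, the change from B3LYP-D3(BJ)/def2-SVP to M06-2X/def2-TZVP//B3LYP-D3(BJ)/def2-SVP raises the barrier, counted from the separated molecules, by 4.2 kcal/mol. Likewise, in electronic energy in the gas phase, the change from B3LYP-D3(BJ)/def2-SVP to ωB97X-D/def2-SVP//B3LYP-D3(BJ)/def2-SVP raises the barrier, counted from the separated molecules, by 2.8 kcal/mol.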